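In `CCC[S:8][O:1][CH2:6][C:7]#[CH:9]>>CCC[S@:8]([CH:9]=[C:7]=[CH2:6])=[O:1]`, the bond to be made is C9-S8 and the bond to be broken is C6-O1. The step drawn here, read from left to right, is a [2,3]-sigmatropic rearrangement of a propargylic sulfenate to an allenyl sulfoxide. The reactant is an open chain. At one end stands a propyl group on the divalent sulfur S8, whose second single bond goes to the oxygen O1. O1 is in turn singly bonded to the methylene carbon C6, which bears two hydrogens. C6 is singly bonded to C7, an alkyne carbon with no hydrogen, and a triple bond joins C7 to the terminal carbon C9, which bears one hydrogen. The five reacting atoms are thus S8, O1, C6, C7 and C9, in that sequence along the chain, with S8 and C9 at its two ends. The new bond joins these two ends, and at the saddle point the reacting atoms form a ring of five atoms. The propyl group plays no part in the bond changes as drawn. Besides the bond that forms and the bond that breaks, three bonds change their order in the drawing: C7-C6 rises to a double bond, O1-S8 rises to a double bond, and C9-C7 drops from a triple to a double bond. The product is an open chain again. Its sulfur now bears the propyl group, a doubly bonded O1 and the new substituent C9, and the drawing specifies one configuration at S8. O1 is bonded to S8 alone. C9, C7 and C6 now make up an allene unit of two adjacent double bonds, ending in a methylene carbon C6. Both barriers count from the reactant at its lowest located minimum, at B3LYP-D3(BJ)/def2-SVP in the gas phase, with geometries and harmonic frequencies of that level; in this class one molecule passes through the saddle point. Added here is the change in zero-point energy, the energy that a molecule's vibrations keep even at absolute zero. A correction of -1.4 kcal/mol leads from 21.8 kcal/mol in electronic energy to 20.4 kcal/mol with zero-point energy. 66 reactions of the class are counted: their median correction is -1.5 kcal/mol, and four of five run from -1.8 kcal/mol to -1.3 kcal/mol. A margin of 0.3 kcal/mol around the electronic barrier less 1.5 kcal/mol took in at least four in five of these reactions: keep it for a further reaction. What the median correction gives here, 20.3 kcal/mol, misses the computed 20.4 kcal/mol by 0.1 kcal/mol: inside the margin.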